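For the reaction `FC(F)[C:3]#[N+:5][S-:1].CCO[CH:6]=[C:8](C)C>>CCO[C@@H:6]1[S:1][N:5]=[C:3](C(F)F)[C:8]1(C)C`, how far along its path does the saddle point lie, how does that go with the reaction energy, and where does this step stand among its like?

Two bonds have to be made, C3-C8 and S1-C6. No bond has to be broken outright, yet two multiple bonds are spent. C3-N5 is drawn as a triple bond in the reactant and as a double bond in the product, and C8-C6 drops to a single bond. The first partner, `FC(F)[C:3]#[N+:5][S-:1]`, is a chain of three atoms, C3, N5 and S1, with a formal positive charge on N5 and a formal negative charge on S1. The second partner, `CCO[CH:6]=[C:8](C)C`, has its one carbon-carbon double bond between C6 and C8. The product is `CCO[C@@H]1SN=C(C(F)F)C1(C)C`.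

The step drawn here, read from left to right, is a 1,3-dipolar cycloaddition of a nitrile sulfide to an alkene.

Each end of the chain finds its own partner atom: the carbon end, C3, goes to C8, and the sulfur end, S1, goes to C6. The ring of the product therefore runs C6, S1, N5, C3, C8 and back to C6, which makes five ring atoms in the drawn product, one sulfur, one nitrogen and three carbons.

The groups at these atoms stay where they are throughout. C3 carries a difluoromethyl group, whose carbon bears two fluorines and one hydrogen. N5 carries no group at all, being bonded only to C3 and S1 in the reactant and in the product, and S1 likewise has no substituent in the reactant. C6 carries an ethoxy group through its oxygen, along with one hydrogen. C8 carries two methyl groups and no hydrogen, so in the product it is a quaternary carbon, bonded to C3, C6 and both methyl groups. C6 ends up bonded to S1, C8, the ethoxy oxygen and its hydrogen, four different neighbours, and the product is drawn with one defined configuration at that centre. C3 ends up bonded to N5, C8 and the difluoromethyl carbon.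

How far a bond has come means the share that it has made of its change in Wiberg bond order between the path's two ends; energies are electronic, at B3LYP-D3(BJ)/def2-SVP, in the gas phase, counted from the complex of the two partners. This step's barrier is 7.0 kcal/mol and its reaction energy -42.2 kcal/mol. At the saddle point C3-C8 measures 2.24 Å (bond order 0.28) and S1-C6 measures 3.15 Å (bond order 0.15). There the two forming bonds have come 22% of their way on the mean; in its class, 410 steps computed alike, the median is 27% and eight of ten lie between 22% and 32%: this step lies at the lower edge of that span, within a point of its end. Halved at the median of their reaction energies, -33.6 kcal/mol, these steps show a median of 26% at the saddle points of the more downhill half and of 29% in the other half: in this class the bonds have come less far at the saddle points of the more downhill steps; this step is of the more downhill half. Three classes computed alike, in the order of their median reaction energies, each with that median and with the median of how far the bonds have come at its saddle points: this step's class, 410 steps: -33.6 kcal/mol, 27%; a [3,3]-sigmatropic rearrangement of an allylic imidate to an amide (the Overman type), 90 steps: -19.1 kcal/mol, 45%; a Cope rearrangement, 509 steps: -2.0 kcal/mol, 49%. Within 5 points of the median of this step's class: there lie eight of ten or more of its steps, and so much a next step of the class has to allow for; less far the more downhill that next step is. For steps of this kind the more reliable ωB97M-V/def2-TZVP puts the reaction energy about 10 kcal/mol lower than B3LYP-D3(BJ)/def2-SVP does, which would make it about -52 kcal/mol for this step. ωB97M-V/def2-TZVP also gives this step a barrier of 11.9 kcal/mol. At ωB97M-V/def2-TZVP the median reaction energy for this step's class would be about -44 kcal/mol in place of -33.6 kcal/mol.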